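The forecaster's first thought on seeing the structures was of the nitrogen-bearing six-membered ring and the alkyne drawn in `C1COC([c:9]2[n:3][n:4][cH:1][n:11][n:8]2)O1.[CH:10]#[CH:2]>>C1COC([C@:9]23[N:3]=[N:4][C@H:1]([N:11]=[N:8]2)[CH:10]=[CH:2]3)O1`. The step drawn here, read from left to right, is a Diels-Alder reaction of an azine with an alkyne. Partner A is `[cH:1]1[n:4][n:3][c:9](C2OCCO2)[n:8][n:11]1`, which bears C1, N3, N4, N8, C9 and N11, and partner B is `[CH:10]#[CH:2]`, which bears C2 and C10.

Partner A is a six-membered ring of four nitrogens and two carbons, with C1 joined to N4 and N11 and C9 joined to N3 and N8. C1 carries a hydrogen, and C9 carries a five-membered ring holding two oxygens. Partner B has a triple bond between C10 and C2, each of which carries a hydrogen. Two bonds form, C1-C10 and C9-C2. In the product C1 and C9 are linked by three bridges of two atoms each, N4-N3, N11-N8 and C10-C2, and all three are drawn as double bonds.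

The forecaster reasoned that the main interaction would be partner B donating into a low-lying empty orbital of partner A. It judged partner B a poor match, with no conjugation to support the developing bonds. The forecaster thought the group on C9 would lower the ring orbitals and help the barrier. The forecaster inferred a single figure for the barrier from these points.

The forecaster then turned to the two forming bonds. It reasoned that C1 would be the more open end of the ring. It thought the group on C9 would sit over the approaching alkyne. The forecaster expected C1-C10 to be the shorter of the two and C9-C2 to be the longer. It expected both distances to stay long, since it pictured the new bonds as only partly formed there. The forecaster concluded that the transition state would be early, because it assumed a strongly exothermic step and forming bonds still short of their final length.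

The calculation can now be taken item by item, beginning with the energies. The level is ωB97X-D/def2-SVP//B3LYP-D3(BJ)/def2-SVP in the gas phase, the energies are given in electronic energy and a barrier is counted from the separated molecules, unless something else is named. The overall step carries a -45.7 kcal/mol reaction energy at ωB97X-D/def2-SVP//B3LYP-D3(BJ)/def2-SVP in the gas phase, in electronic energy, between the separate, relaxed molecules of the two sides. The height of the saddle point is the next question. Level after level on the same structures (the saddle point and the minima on both sides, from B3LYP-D3(BJ)/def2-SVP), the barrier in electronic energy above the separated molecules in the gas phase reads 10.7 kcal/mol at B3LYP-D3(BJ)/def2-SVP, 16.4 kcal/mol at B3LYP/6-31G(d), 9.2 kcal/mol at B3LYP-D3(BJ)/6-31G(d), 10.9 kcal/mol at M06-2X/6-31G(d) and 14.4 kcal/mol at ωB97X-D/def2-SVP. The blind forecast of 22.0 kcal/mol for the barrier in electronic energy above the separated molecules at ωB97X-D/def2-SVP//B3LYP-D3(BJ)/def2-SVP in the gas phase was 7.6 kcal/mol too high.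

How is that height composed? The 19.5 kcal/mol of electronic energy to distort partner A, the 8.1 kcal/mol of electronic energy to distort partner B and the electronic interaction energy of -16.9 kcal/mol between them add up to the barrier of 10.7 kcal/mol in electronic energy above the separated molecules at B3LYP-D3(BJ)/def2-SVP in the gas phase. Of the two partners, the electronic distortion energy of partner B at B3LYP-D3(BJ)/def2-SVP in the gas phase, 8.1 kcal/mol, is smaller than that of partner A, 19.5 kcal/mol. The frontier orbitals of the separate molecules add a further reading of the pair, and here the gap from the HOMO of partner A to the LUMO of partner B at B3LYP-D3(BJ)/def2-SVP, 7.7 eV, is larger than the gap from the HOMO of partner B to the LUMO of partner A at B3LYP-D3(BJ)/def2-SVP, 4.8 eV.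

The geometry of the saddle point comes next, one forming bond at a time. The optimised structure has C1-C10 measuring 2.15 Å at the transition state. Concerning this distance, the forecast of 2.20 Å for C1-C10 was 0.05 Å too long, which counts as a hit. The same structure also has C9-C2 measuring 2.19 Å. The forecast of 2.32 Å for C9-C2 was 0.13 Å too long, which counts as a hit. Side by side, C1-C10 at the transition state, 2.15 Å, is shorter than C9-C2, 2.19 Å. The path ends with C1-C10 measuring 1.49 Å at the product end of the path and C9-C2 measuring 1.49 Å.

The remaining question concerns the bonding itself. The bond orders are of Wiberg's kind, in the IAO basis and the charges are IAO charges, at B3LYP-D3(BJ)/def2-SVP. The two forming bonds stand at a bond order of 0.34 for C1-C10 at the transition state and a bond order of 0.31 for C9-C2. Inside the ring, the two nitrogen-nitrogen bonds show a bond order of 1.60 for N11-N8 and a bond order of 1.59 for N4-N3. The alkyne unit of partner B shows a bond order of 2.55 for C10-C2. Between the partners, partner A has taken up 0.09 e of charge at the transition state, and partner B has given up 0.09 e of charge at the transition state.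

Along the reaction coordinate, the path has a single stage. The saddle point has a synchronicity of 0.96 at the transition state. At the transition state, C1-C10 and C9-C2 are about equally far along. In terms of progress, C1-C10 has made 32% of its change in bond order at the transition state, and C9-C2 has made 30% of its change in bond order. The two forming bonds have made 31% of their change in bond order on average. The blind forecast that the transition state would be early holds: the transition state is early.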